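`[CH2:8]=[O+:2][O-:5].CC(=O)[C:3](C)=[CH2:7]>>CC(=O)[C:3]1(C)[CH2:8][O:2][O:5][CH2:7]1`

`[CH2:8]=[O+:2][O-:5].CN(C)C(=O)[C:3](C)=[CH2:7]>>CN(C)C(=O)[C:3]1(C)[CH2:8][O:2][O:5][CH2:7]1`

One class holds both reactions shown: taken from left to right as drawn, either one is a 1,3-dipolar cycloaddition of a carbonyl oxide to an alkene.

One group separates the two structures: the acetyl member carries an acetyl group on C3, where the dimethylcarbamoyl member carries a dimethylcarbamoyl group. On the left-hand side of each reaction stand two separate molecules. One is the carbonyl oxide, with C8 double-bonded to the positively charged O2, and O5 singly bonded to O2 and negatively charged. The other is the alkene, in which C3 is double-bonded to the methylene carbon C7 and bears a methyl group as well as the varied group. On the right-hand side stands one neutral molecule, a five-membered ring that runs C3, C8, O2, O5, C7 and back to C3. It has two bonds that the left-hand side lacks: C8-C3 forms, and O5-C7 forms. C8-O2 drops to a single bond, and C3-C7 drops to a single bond. Both formal charges are gone. The varied group stands on C3 on both sides, an atom whose bonds change, and its carbonyl carbon is bonded directly to C3. The atom that differs lies two bonds from C3: a methyl carbon in the acetyl member, a nitrogen bearing two methyl groups in the dimethylcarbamoyl member.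

Two reaction energies within 1.0 kcal/mol of each other are too close to call; otherwise the more negative one is named as the lower; neither the level nor the medium changes: each number is a reaction energy at B3LYP-D3(BJ)/def2-SVP in the gas phase; both reaction energies are defined alike: the difference between the separate, relaxed molecules of the two sides, with the left-hand side subtracted; the four numbers rest on the structures optimised at B3LYP-D3(BJ)/def2-SVP, on which the harmonic frequencies are computed at the same level; the conditions behind a free energy are an ideal gas at 1 atm for each molecule, and 298.15 K; a product that is one molecule has less free motion than the two reactants had, and only the free energy counts that loss of entropy.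

In electronic energy the acetyl member shows a reaction energy of -62.8 kcal/mol, the dimethylcarbamoyl member one of -64.0 kcal/mol: a difference of 1.2 kcal/mol, and the dimethylcarbamoyl member lies lower.

In free energy the reaction energy of the acetyl member is -44.9 kcal/mol and that of the dimethylcarbamoyl member -44.7 kcal/mol: too close to call, the difference being 0.2 kcal/mol.

The difference, the dimethylcarbamoyl member's reaction energy less the acetyl member's, is what a formal exchange would cost or give: the dimethylcarbamoyl member's reaction forwards together with the acetyl member's backwards.

The step from electronic energy to free energy changes the reaction energy of the acetyl member by +17.9 kcal/mol and that of the dimethylcarbamoyl member by +19.3 kcal/mol; that takes the difference from -1.2 kcal/mol to +0.2 kcal/mol: a change of 1.4 kcal/mol.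

Within the class (196 counted pairs from 175 reactions), this change of the kind of energy shifts a reaction energy by 17.9 kcal/mol and the difference within a pair by 0.4 kcal/mol, median sizes; in eight pairs out of ten the difference changes by at most 0.8 kcal/mol; a lower member is named in electronic energy in 136 pairs; in free energy that member stays lower in 121, gives way in none, and the call is too close in 15; this pair is part of that count.

For one more pair from the class, no correction is applied: the difference in electronic energy is taken over in free energy, and eight times out of ten that misses by 0.8 kcal/mol or less; the lower member stays the lower in 121 of 136 pairs that can be ranked; for a single reaction energy the median shift is 17.9 kcal/mol, two times the difference's 0.4 kcal/mol or more; whether the harmonic treatment is right in itself, these counts do not say.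

Carried over unchanged, this pair's difference would be off by 1.4 kcal/mol, outside the 0.8 kcal/mol allowed; the ranking that can be given in electronic energy, with the dimethylcarbamoyl member lower, is too close to call in free energy.

How often such an estimate holds was counted on some computed cases of the class; for further cases it may hold less often.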